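Look at what sits on the reacting atoms in `COC(=O)[C:7]1=[CH:8][C@H:1]2C[C@@](C)([N+](=O)[O-])[C@@H:9]1[O:3][C:4]2=O>>COC(=O)[C:7]1=[CH:9][C@](C)([N+](=O)[O-])C[CH:1]=[CH:8]1.O=[C:4]=[O:3]`. C7 carries the ester group and is double-bonded to C8, which bears one hydrogen. C1, the next atom round the ring from C8, is a bridgehead with one hydrogen, and it holds the carbonyl carbon C4. C9, the other bridgehead, is bonded to C7 and to O3, and its third heavy neighbour is the ring carbon with the methyl and nitro groups. A methylene group links that carbon to C1. The main ring is six-membered and all carbon. O3 and C4 span it as a two-atom bridge, from C9 to C1. O3 is bonded to C9 and C4, and C4 also carries a carbonyl oxygen. C8 and C7 lie between C1 and C9 on one side of the ring, and the methylene carbon and the carbon with the methyl and nitro groups lie between them on the other.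

The step drawn here, read from left to right, is a retro-Diels-Alder loss of carbon dioxide from the bicyclic adduct of a 2-pyrone and an alkene.

Two bonds break, C1-C4 and C9-O3. O3 and C4 leave as `O=[C:4]=[O:3]`, and O3-C4 rises to a double bond. C1-C8 rises to a double bond, C7-C9 rises to a double bond, and C8-C7 drops to a single bond. The ring that stays is `COC(=O)[C:7]1=[CH:9][C@](C)([N+](=O)[O-])C[CH:1]=[CH:8]1`, with the ester group on C7 and the methyl and nitro groups still sharing one carbon.

By bond order is meant the Wiberg bond order in the IAO basis, by charge the IAO charge. Barriers are counted from the minimum at the reactant end of the path; unless something else is named they are given in electronic energy, in the gas phase, at B3LYP-D3(BJ)/def2-SVP.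

Follow the path from the reactant end. Take C1-C4 and C9-O3: at 1% of the stretch of the path in which the bonds change the electronic energy at B3LYP-D3(BJ)/def2-SVP in the gas phase is 11.0 kcal/mol above the minimum at the reactant end of the path, with C1-C4 at 1.53 Å (bond order 0.91), C9-O3 at 1.60 Å (0.83).

Where does the transition state lie? The transition state lies at 51% of the stretch of the path in which the bonds change.

How high is the climb to that point? The calculation gives a 32.6 kcal/mol barrier in electronic energy above the minimum at the reactant end of the path at B3LYP-D3(BJ)/def2-SVP in the gas phase, and beside it stands a 39.8 kcal/mol barrier in electronic energy above the minimum at the reactant end of the path at ωB97M-V/def2-TZVP//B3LYP-D3(BJ)/def2-SVP in the gas phase.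

Which of the two bonds has gone further there? At the transition state, C1-C4 is less advanced than C9-O3.

Do they break together or one after the other? Along the path C9-O3 changes before C1-C4. Bond by bond, C9-O3 is half changed at 39% of the stretch of the path in which the bonds change, and C1-C4 is half changed at 57% of that stretch. Along the path the bonds change in one stage.

Now back to C1-C4 and C9-O3: at 76% of the stretch of the path in which the bonds change the electronic energy at B3LYP-D3(BJ)/def2-SVP in the gas phase is 23.9 kcal/mol above the minimum at the reactant end of the path, with C1-C4 at 2.14 Å (bond order 0.21), C9-O3 at 2.30 Å (0.08). The point at 76% of that stretch is not the path's end: its energy stands 32.9 kcal/mol above the minimum at the product end of the path. The step has a reaction energy in electronic energy between the minima at the two ends of the path at B3LYP-D3(BJ)/def2-SVP in the gas phase that comes to -9.0 kcal/mol.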